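How far does the energy of a step like this one shift from one method to the other, and what margin should I keep on a further step of its kind?

Start with the groups on the reacting atoms in the drawing, `C[C:8]#[N+:7][N-:6]/[C:1](C)=[N:9]/c1ccc(Cl)cc1>>C[c:8]1[n:7][n:6][c:1](C)[n:9]1-c1ccc(Cl)cc1`. As drawn, from left to right, this step is a ring closure of an N-imidoyl nitrile imine to a 4H-1,2,4-triazole.

C8 carries a methyl group and is triply bonded to N7, which bears the formal plus charge. N6 is bonded to N7 and bears the formal minus charge. C1 carries a second methyl group and is doubly bonded to N9, and N9 carries a para-chlorophenyl group. Apart from the aryl ring, the reactant is an open chain, running from C8 through N7, N6 and C1 to N9.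

The product is a five-membered ring of two carbons and three nitrogens, with no formal charges. C8-N9 forms as the new bond, and no bond between the labelled atoms breaks. With the ring written in alternating single and double bonds, C1-N9 drops to a single bond and N6-C1 rises to a double bond. C8-N7, triple on the reactant side, is a double bond in that drawing.

Electronic energies in the gas phase are used throughout; the two levels differ in how the energy is computed, not in the structures: the geometries are those of B3LYP-D3(BJ)/def2-SVP; each reaction energy is taken between the reactant and the product, each at its lowest located minimum. From B3LYP-D3(BJ)/def2-SVP to B3LYP-D3(BJ)/def2-TZVP this step's reaction energy goes from -50.8 kcal/mol to -49.7 kcal/mol, a shift of +1.1 kcal/mol. For this class (33 counted steps), the median shift is +1.2 kcal/mol, with eight of ten between +1.0 kcal/mol and +2.2 kcal/mol; this step is among those counted and lies inside that span. For a further step of this class, add 1.2 kcal/mol to its reaction energy at B3LYP-D3(BJ)/def2-SVP to estimate the one at B3LYP-D3(BJ)/def2-TZVP, usually to within 1.0 kcal/mol, that span's farthest reach from its median; such a margin covers the move from one level to the other and says nothing of the error left at the second. On this step: -50.8 kcal/mol plus 1.2 kcal/mol gives -49.6 kcal/mol; the calculation at B3LYP-D3(BJ)/def2-TZVP has -49.7 kcal/mol; the two values lie 0.1 kcal/mol apart, inside the margin.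

How often such an estimate holds was counted on some computed cases of the class; for further cases it may hold less often.

B3LYP-D3(BJ)/def2-TZVP puts this step's reaction energy too high: on the same geometries ωB97M-V/def2-TZVP gives -58.0 kcal/mol.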